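In `C[C:5](O)=[C:1](C)C.C[CH2:9][CH3:8]>>C[CH:9]=[CH2:8].C[CH:5](O)[CH:1](C)C`, the enol `C[C:1](C)=[C:5](C)O` carries a hydroxyl group and a methyl group on C5 and two methyl groups on C1, with a double bond joining C5 and C1. Neither of these two carbons bears a hydrogen as drawn.

What sits on the carbons of the other molecule? The partner is propane, `C[CH2:9][CH3:8]`. Its central carbon, C9, bears a methyl group, H9 and one further hydrogen. Its end carbon, C8, bears H8 and two further hydrogens.

What kind of step is this? Its class: steps of two public data sets, computed anew, in which bonds between the same elements form, break and change their order in the same pattern.

Which bonds change? Two bonds break, C9-H9 and C8-H8, and both lie in propane. Two bonds form, H9-C5 and H8-C1, and both end on the carbons of the enol double bond. C9-C8 rises to a double bond, and C5-C1 drops to a single bond. The central carbon of propane gives its hydrogen to the carbon with the hydroxyl group, and the end carbon gives its hydrogen to the carbon with two methyl groups. The carbon-oxygen bond at C5 and the bonds to the methyl groups lie outside the change.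

Which atoms make up the ring of the saddle point? The reacting atoms form a ring of six atoms there: C5, H9, C9, C8, H8 and C1.

What is new on the product side? Propane has become propene, `[CH2:8]=[CH:9]C`, with C9 bearing a methyl group and one hydrogen and C8 bearing two hydrogens. The enol has become the alcohol `C[CH:1](C)[CH:5](C)O`, in which C5 now bears the former H9 and C1 now bears the former H8.

On geometries from B3LYP-D3(BJ)/def2-SVP throughout: electronic energies in the gas phase, with barriers from the separated molecules. The barrier of this step: 58.2 kcal/mol at B3LYP/def2-SVP; 50.9 kcal/mol at B3LYP-D3(BJ)/def2-SVP; the move, -7.3 kcal/mol. Its class, 71 steps computed alike, has a median of -5.7 kcal/mol for that change, with eight of ten from -6.9 kcal/mol to -4.7 kcal/mol: this step lies under the lower end of that span. What to allow for on a next step of this class computed alike: 1.2 kcal/mol around the barrier at B3LYP/def2-SVP with the class's median added, as in eight of ten or more of these steps. On this step itself 58.2 kcal/mol with the median added gives 52.5 kcal/mol, 1.6 kcal/mol from the 50.9 kcal/mol at B3LYP-D3(BJ)/def2-SVP: outside that allowance; without the median added the miss is 7.3 kcal/mol; this step is itself among the 71 steps counted.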